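`C[C:4](=[O:1])[O:7][CH:8]1CC[CH2:3]1>>C[C:4]([OH:1])=[O:7].C1C[CH:3]=[CH:8]1`

`C[C:4](=[O:1])[O:7][CH2:8][CH2:3]CCl>>C[C:4]([OH:1])=[O:7].ClC[CH:3]=[CH2:8]`

Each of the two reactions drawn here, read from left to right, is an ester pyrolysis (syn elimination of an acid from a carboxylic or carbonic ester).

One thing differs between the two esters: the group on O7. The cyclobutyl member is cyclobutyl acetate, with O7 on C8 of a four-membered carbon ring. The 3-chloropropyl member is 3-chloropropyl acetate, with O7 on the end of an open three-carbon chain that carries chlorine at its other end. The changed group holds both reacting carbons, C8 and C3. In the ring, C3 is bonded to C8, and the two remaining ring carbons link them the other way round. In the chain, C3 stands between C8 and the carbon that bears the chlorine, and that carbon takes no part in the bond changes. In both members the carbonyl oxygen O1 takes H3 from C3: H3-O1 forms, H3-C3 breaks and C8-O7 breaks. C3-C8 rises to a double bond, O7-C4 rises to a double bond, and C4-O1 drops to a single bond. Both members give acetic acid; the cyclobutyl member also gives cyclobutene, and the 3-chloropropyl member gives allyl chloride.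

Gaps of 1.0 kcal/mol or less are left uncalled; either member's barrier starts from the reactant at its lowest located minimum; the barriers are given in electronic energy, all of them at B3LYP-D3(BJ)/def2-SVP; no structure is optimised anew in the solvent model: the geometries are the gas-phase ones. In the gas phase, the cyclobutyl member has a barrier of 49.6 kcal/mol and the 3-chloropropyl member one of 48.5 kcal/mol; the gap is 1.1 kcal/mol, and the lower barrier is the 3-chloropropyl member's. The cyclobutyl member's barrier stands at 49.6 kcal/mol and the 3-chloropropyl member's at 48.5 kcal/mol in a conductor-like polarizable continuum model of toluene: the 3-chloropropyl member has the lower barrier, by 1.1 kcal/mol. The barriers move by 0.0 kcal/mol for the cyclobutyl member and by 0.0 kcal/mol for the 3-chloropropyl member between the gas phase and the conductor-like model of toluene; the gap, the 3-chloropropyl member's barrier less the cyclobutyl member's, stays at -1.1 kcal/mol: unchanged to the tenth. Over 195 counted pairs, made of 216 reactions of this class, a gap moves by 0.4 kcal/mol in the median where a barrier moves by 0.4 kcal/mol (sizes alone), and by 0.8 kcal/mol or less in eight pairs of ten; 136 of the pairs have a gap that is called in the gas phase: in the conductor-like model of toluene the order is kept in 130 of these, turned round in none and too close to call in 6; this pair is among those counted. Where a further pair of the class comes in, the estimate of the gap in the conductor-like model of toluene is the gap in the gas phase, to within 0.8 kcal/mol in eight cases of ten; the barriers themselves move no further in this class: 0.4 kcal/mol in the median against 0.4 kcal/mol; these numbers are on the change of medium alone, not on how true the continuum model is. For this pair the gap's move is 0.0 kcal/mol: within the 0.8 kcal/mol that covers eight cases of ten; and the order stands: the lower barrier is the 3-chloropropyl member's in the gas phase and in the conductor-like model of toluene.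

How often such an estimate holds was counted on some computed cases of the class; for further cases it may hold less often.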